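An azide group and a ring nitrogen sit on neighbouring ring positions in the reaction as drawn, `FC(F)(F)Oc1ccc[n:2][c:3]1[N:5]=[N+:8]=[N-:6]>>FC(F)(F)Oc1ccc[n:2]2[n:6][n:8][n:5][c:3]12`. As drawn, from left to right, this step is an azide-tetrazole ring closure. In the reactant `[N-:6]=[N+:8]=[N:5][c:3]1[n:2]cccc1OC(F)(F)F`, N2 is the nitrogen of a six-membered pyridine ring, bonded to C3 and to a ring carbon that carries hydrogen. C3 bears the azide group through N5, and the other ring neighbour of C3 bears the trifluoromethoxy group through its oxygen. The azide group is a chain of three nitrogen atoms: N5 is bonded to C3, N8 stands in the middle with a formal positive charge, and N6 is the end atom with a formal negative charge. N2 carries neither a hydrogen nor a substituent. N6 and N2 are linked through N8, N5 and C3, so a bond between them closes a ring of five atoms. N2-N6 is the one bond that forms, and no bond breaks. N8-N6 is drawn as a double bond in the reactant, and C3-N5 is drawn as a single bond. C3-N5 gains double-bond character. The product `FC(F)(F)Oc1ccc[n:2]2[n:6][n:8][n:5][c:3]12` has a new five-membered tetrazole ring, made up of N2, N6, N8, N5 and C3, and this ring shares N2 and C3 with the six-membered ring. N2 now bears three ring bonds, N6 is bonded to both N2 and N8, and the two formal charges of the azide group are gone. The geometries come from B3LYP-D3(BJ)/def2-SVP; the barriers, electronic energies in the gas phase, count from the reactant at its lowest located minimum. This step's barrier is 22.5 kcal/mol at B3LYP-D3(BJ)/def2-SVP and 22.4 kcal/mol at ωB97M-V/def2-TZVP: it moves by -0.1 kcal/mol. In its class, 355 steps computed alike, the same change comes to -0.4 kcal/mol in the median and to between -1.0 kcal/mol and +0.8 kcal/mol in eight of ten: this step lies inside that span. A small median move, -0.4 kcal/mol: on a next step of this class computed alike allow for 1.2 kcal/mol around the barrier at B3LYP-D3(BJ)/def2-SVP with the median added: so near the sum came to the barrier at ωB97M-V/def2-TZVP in eight of ten or more of these steps. This step's own sum, 22.1 kcal/mol, misses its barrier at ωB97M-V/def2-TZVP by 0.3 kcal/mol: within the allowance.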